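`C1C[C:5]([CH:3]=[CH2:6])=[CH:2]C1.c1coc([CH:7]=[S:8])n1>>c1coc([C@@H:7]2[C@@H:2]3CCC[C:5]3=[CH:3][CH2:6][S:8]2)n1`
`C1C[C:5]([CH:3]=[CH2:6])=[CH:2]C1.COC[CH:7]=[S:8]>>COC[C@@H:7]1[C@@H:2]2CCC[C:5]2=[CH:3][CH2:6][S:8]1`

The two reactions drawn here belong to one class: read from left to right, each is a hetero-Diels-Alder reaction of a diene with a thiocarbonyl compound.

The oxazol-2-yl member and the methoxymethyl member share their diene, a cyclopentene with a vinyl group on C5. The double bond C2-C5 lies in the five-membered ring, and the vinyl group supplies the double bond C3-C6. They also share the reacting unit of the partner, a thioaldehyde in which C7 is doubly bonded to S8. In both reactions two bonds form, C2-C7 and C6-S8, and these join the diene termini to the two ends of the thiocarbonyl unit. C7-S8, C2-C5 and C3-C6 each drop to a single bond, and C5-C3 rises to a double bond. No bond breaks outright.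

The one group that is changed stands on C7, an atom that gains a bond. In the oxazol-2-yl member, C7 carries a five-membered ring of three carbons, one nitrogen and one oxygen, attached through the carbon between the nitrogen and the oxygen. In the methoxymethyl member, C7 carries a methylene carbon whose oxygen bears a methyl group.

Each product has a six-membered ring of S8, C6, C3, C5, C2 and C7, fused along C2-C5 to the original five-membered carbocycle. The ring holds the double bond C5-C3, and the changed group stays on C7, next to S8. C2 and C7 are drawn as defined stereocentres.

A gap is called only where it is larger than 1.0 kcal/mol; the two barriers have the same kind of zero: the separated molecules; electronic energy and the gas phase apply to every barrier here; one set of geometries, from B3LYP-D3(BJ)/def2-SVP, serves both levels. At M06-2X/def2-TZVP one finds a barrier of 4.1 kcal/mol for the oxazol-2-yl member and of 6.7 kcal/mol for the methoxymethyl member; the oxazol-2-yl member's is the lower by 2.6 kcal/mol. At ωB97M-V/def2-TZVP, the oxazol-2-yl member has a barrier of 4.3 kcal/mol and the methoxymethyl member one of 7.3 kcal/mol: the two lie 3.0 kcal/mol apart, and the oxazol-2-yl member has the lower barrier. Between M06-2X/def2-TZVP and ωB97M-V/def2-TZVP the two barriers move by +0.2 kcal/mol (the oxazol-2-yl member) and +0.6 kcal/mol (the methoxymethyl member); the gap between the two, counted as the methoxymethyl member's barrier less the oxazol-2-yl member's, changes from +2.6 kcal/mol to +3.0 kcal/mol, by 0.4 kcal/mol. For the 99 pairs counted in this class, which 135 reactions make up, the same change of level moves a barrier by 0.7 kcal/mol in the median and a pair's gap by 0.2 kcal/mol, sizes without sign; eight of ten gaps move by 0.3 kcal/mol or less; of the 68 pairs whose gap is called at M06-2X/def2-TZVP, the order at ωB97M-V/def2-TZVP is the same in 63, the reverse in none and too close to call in 5; the class's count takes in this pair too. Where a further pair of the class comes in, what the gap is at M06-2X/def2-TZVP serves as the estimate at ωB97M-V/def2-TZVP, and eight of ten stay within 0.3 kcal/mol of that; the barriers themselves move at least twice as far: 0.7 kcal/mol in the median against 0.2 kcal/mol; what is counted is what the change of level does to a pair's gap, not the error of either level. This pair's gap moves by 0.4 kcal/mol, beyond the allowance of 0.3 kcal/mol; and the order stands: the lower barrier is the oxazol-2-yl member's at M06-2X/def2-TZVP and at ωB97M-V/def2-TZVP.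

How often such an estimate holds was counted on some computed cases of the class; for further cases it may hold less often.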